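What can be read off the structures as drawn starts at the reacting atoms. In `O=[N+]([O-])c1cccc([C:5]#[N+:9][O-:7])c1` the reacting unit is the chain of C5, N9 and O7: C5 is joined to N9 by a triple bond, N9 carries a formal positive charge, and O7, at the end of the chain, carries a formal negative charge. C5 bears a phenyl ring, on which a nitro group stands meta to C5; neither the ring nor the nitro group has a bond among those that change. In `COC(=O)[C:1]#[C:3]C(F)(F)F` the reacting atoms are the alkyne carbons C1 and C3, joined by a triple bond. C1 bears a methyl ester group through its carbonyl carbon, C3 bears a trifluoromethyl group, and neither alkyne carbon carries a hydrogen. The reaction as drawn is `O=[N+]([O-])c1cccc([C:5]#[N+:9][O-:7])c1.COC(=O)[C:1]#[C:3]C(F)(F)F>>COC(=O)[c:1]1[c:5](-c2cccc([N+](=O)[O-])c2)[n:9][o:7][c:3]1C(F)(F)F`. As drawn, from left to right, this step is a 1,3-dipolar cycloaddition of a nitrile oxide to an alkyne. Two bonds form. The new bond C5-C1 joins the nitrile oxide carbon to the alkyne carbon that bears the ester group, and the new bond O7-C3 joins the terminal oxygen to the alkyne carbon that bears the trifluoromethyl group. C5-N9 drops from a triple bond to a double bond, and C1-C3 does the same. The product `COC(=O)[c:1]1[c:5](-c2cccc([N+](=O)[O-])c2)[n:9][o:7][c:3]1C(F)(F)F` holds a new five-membered ring of C1, C5, N9, O7 and C3, in which the ester group and the nitrophenyl ring stand on neighbouring carbons, and N9 and O7 carry no formal charge. The geometries come from B3LYP-D3(BJ)/def2-SVP; the barriers, electronic energies in the gas phase, count from the separated molecules. Between M06-2X/def2-TZVP and ωB97M-V/def2-TZVP this step's barrier moves by -3.6 kcal/mol: from 11.4 kcal/mol to 7.8 kcal/mol. Among the 107 steps of its class computed alike the median move is -2.9 kcal/mol; between -3.8 kcal/mol and -1.5 kcal/mol lie eight of ten: this step lies inside that span. The barrier at M06-2X/def2-TZVP with the class's median added came within 1.4 kcal/mol of the barrier at ωB97M-V/def2-TZVP in eight of ten or more of these steps: allow for as much on a next step of the class. This step's own sum, 8.5 kcal/mol, misses its barrier at ωB97M-V/def2-TZVP by 0.7 kcal/mol: within the allowance.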